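`COc1cccc([CH:5]=[CH2:7])c1.FC(F)(F)[C:6](=[O:1])[O:3][OH:8]>>COc1cccc([C@H:5]2[CH2:7][O:8]2)c1.FC(F)(F)[C:6]([OH:1])=[O:3]`

`N#Cc1ccc([CH:5]=[CH2:7])cc1.FC(F)(F)[C:6](=[O:1])[O:3][OH:8]>>N#Cc1ccc([C@H:5]2[CH2:7][O:8]2)cc1.FC(F)(F)[C:6]([OH:1])=[O:3]`

The two reactions drawn here belong to one class: read from left to right, each is an epoxidation of an alkene by a peracid (the Prilezhaev reaction).

What stays the same in both reactions is the oxidant and the set of reacting atoms. The oxidant is trifluoroperoxyacetic acid, `[O:1]=[C:6]([O:3][OH:8])C(F)(F)F`: its carbon C6 carries a trifluoromethyl group, a doubly bonded O1 and the chain of O3, O8 and H8. The alkene partner is in each case a substituted styrene, in which C5 is the vinyl carbon bonded to the aromatic ring and C7 is the methylene end. In the 3-methoxyphenyl member and the 4-cyanophenyl member alike, O8 leaves the peracid and joins the alkene: the C7-O8 and C5-O8 bonds form, while the O8-O3 and O8-H8 bonds break. The H8-O1 bond forms on the other side of the peracid. C7-C5 drops to a single bond, C6-O1 drops to a single bond, and O3-C6 rises to a double bond.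

The group on C5 is what differs: a 3-methoxyphenyl ring in one member, a 4-cyanophenyl ring in the other. This aromatic ring stands directly on C5, an atom that takes on a new bond to O8. The methoxy and cyano groups lie further off, the methoxy group meta and the cyano group para to the ring carbon bearing C5.

The 3-methoxyphenyl member gives the epoxide `COc1cccc([C@H:5]2[CH2:7][O:8]2)c1` and the 4-cyanophenyl member gives the epoxide `N#Cc1ccc([C@H:5]2[CH2:7][O:8]2)cc1`, each with its ring closed by C5, C7 and O8. The other product of both is trifluoroacetic acid, `O=C(O)C(F)(F)F`.

Both members' barriers are counted from the separated molecules; electronic energy and the gas phase apply to every barrier here; a gap is called only where it is larger than 1.0 kcal/mol; one set of geometries, from B3LYP-D3(BJ)/def2-SVP, serves both levels.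

For the 3-methoxyphenyl member the barrier at M06-2X/def2-TZVP is 18.8 kcal/mol, for the 4-cyanophenyl member it is 22.9 kcal/mol; between the two lies a gap of 4.1 kcal/mol, the 3-methoxyphenyl member being the lower.

At ωB97M-V/def2-TZVP the calculation gives 15.7 kcal/mol for the 3-methoxyphenyl member and 19.5 kcal/mol for the 4-cyanophenyl member: the 3-methoxyphenyl member has the lower barrier, by 3.8 kcal/mol.

Set against M06-2X/def2-TZVP, ωB97M-V/def2-TZVP moves the 3-methoxyphenyl member's barrier by -3.1 kcal/mol and the 4-cyanophenyl member's by -3.4 kcal/mol; the 4-cyanophenyl member's barrier less the 3-methoxyphenyl member's makes a gap of +4.1 kcal/mol before the change and of +3.8 kcal/mol after, a move of 0.3 kcal/mol.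

Over 570 counted pairs, made of 412 reactions of this class, the same change of level moves a barrier by 4.1 kcal/mol in the median and a pair's gap by 0.2 kcal/mol, sizes without sign; eight of ten gaps move by 0.5 kcal/mol or less; of the 443 pairs whose gap is called at M06-2X/def2-TZVP, the order at ωB97M-V/def2-TZVP is the same in 422, the reverse in none and too close to call in 21; the count takes in this pair too.

When a further pair of the class is taken up, the gap at M06-2X/def2-TZVP stands for the gap at ωB97M-V/def2-TZVP, give or take 0.5 kcal/mol in eight cases of ten; against a gap's 0.2 kcal/mol, a barrier's own median move is 4.1 kcal/mol: twice as much or more; the 0.5 kcal/mol comes from the spread of the gaps' moves and says nothing of the error of either level.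

This pair's gap moves by 0.3 kcal/mol, within the allowance of 0.5 kcal/mol; the 3-methoxyphenyl member has the lower barrier at M06-2X/def2-TZVP and at ωB97M-V/def2-TZVP alike: the order holds.

How often such an estimate holds was counted on some computed cases of the class; for further cases it may hold less often.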